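`CS(=O)(=O)[N:8]=[N+:4]=[N-:7].CC/[CH:9]=[CH:3]/C=O`

The methanesulfonyl group sits on N8 of the azide, the aldehyde group sits on C3 of the alkene, and the ethyl group sits on C9. The drawing is `CS(=O)(=O)[N:8]=[N+:4]=[N-:7].CC/[CH:9]=[CH:3]/C=O>>CC[C@@H:9]1[N:8](S(C)(=O)=O)[N:4]=[N:7][C@H:3]1C=O`. N8 forms a new bond to C9, and N7 forms a new bond to C3. The C9-C3 double bond drops to a single bond, and so does the N8-N4 double bond. The product `CC[C@H]1[C@H](C=O)N=NN1S(C)(=O)=O` holds a ring of five atoms. The step drawn here, read from left to right, is a 1,3-dipolar cycloaddition of an azide to an alkene.

The forecaster reasoned that both partners are electron-poor. It reasoned that the methanesulfonyl group and the aldehyde group each pull electron density away from their own partner. The forecaster concluded that the transition state would get no strong donor-acceptor help. From the structures one would then expect a barrier on the high side. The forecaster also reasoned that two pi bonds become two single bonds in a new ring. It expected a solidly exothermic reaction energy, with some lost conjugation working against it.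

A chemist who asks how high the barrier is can get several answers from one saddle point. A word on the convention first: unless something else is named, an energy here is an electronic energy at ωB97M-V/def2-TZVP on geometries from B3LYP-D3(BJ)/def2-SVP in the gas phase and a barrier is counted from the separated molecules. The calculation puts the saddle point at a barrier of 16.8 kcal/mol above the separated molecules, in electronic energy at ωB97M-V/def2-TZVP//B3LYP-D3(BJ)/def2-SVP in the gas phase. For that height, the blind forecast of 22.0 kcal/mol for the barrier in electronic energy above the separated molecules at ωB97M-V/def2-TZVP//B3LYP-D3(BJ)/def2-SVP in the gas phase came out 5.2 kcal/mol too high.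

Next comes zero-point energy, with a barrier of 18.0 kcal/mol above the separated molecules, in electronic energy with zero-point energy at ωB97M-V/def2-TZVP//B3LYP-D3(BJ)/def2-SVP in the gas phase. Enthalpy brings a barrier of 17.4 kcal/mol above the separated molecules, in enthalpy at ωB97M-V/def2-TZVP//B3LYP-D3(BJ)/def2-SVP in the gas phase. The next quantity is the one that ties a barrier to a rate: the cost of reaching the saddle point from the starting state, with heat and disorder both counted. The plain harmonic treatment gives a barrier of 31.9 kcal/mol above the separated molecules, in free energy (harmonic, 1 atm) at ωB97M-V/def2-TZVP//B3LYP-D3(BJ)/def2-SVP in the gas phase. Treating the low modes after Grimme gives a barrier of 32.2 kcal/mol above the separated molecules, in free energy (low modes after Grimme, 1 atm) at ωB97M-V/def2-TZVP//B3LYP-D3(BJ)/def2-SVP in the gas phase. With a switch of standard state, the harmonic treatment gives a barrier of 30.0 kcal/mol above the separated molecules, in free energy (harmonic, 1 M) at ωB97M-V/def2-TZVP//B3LYP-D3(BJ)/def2-SVP in the gas phase. The same switch with the Grimme low modes gives a barrier of 30.3 kcal/mol above the separated molecules, in free energy (low modes after Grimme, 1 M) at ωB97M-V/def2-TZVP//B3LYP-D3(BJ)/def2-SVP in the gas phase.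

So far every figure starts from the separated molecules. The count can also start from the complex that the two partners form. From that zero, the bare electronic energy shows a barrier of 22.2 kcal/mol above the complex of the two partners, in electronic energy at ωB97M-V/def2-TZVP//B3LYP-D3(BJ)/def2-SVP in the gas phase. The free energy with Grimme low modes shows a barrier of 23.8 kcal/mol above the complex of the two partners, in free energy (low modes after Grimme, 1 M) at ωB97M-V/def2-TZVP//B3LYP-D3(BJ)/def2-SVP in the gas phase.

The level used for the geometries has its own gap between these two zeros. Counted from the complex of the two partners the barrier in electronic energy at B3LYP-D3(BJ)/def2-SVP in the gas phase is 11.3 kcal/mol higher than counted from the separated molecules. The depth of the complex is no sharp number here: in a double-zeta basis close partners borrow each other's basis functions, and that lowers both the complex and the transition state by a few kcal/mol against the separated molecules.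

Now to where the step leads, which is the ring product. The path ends with a reaction energy that comes to -19.3 kcal/mol between the minima at the two ends of the path, in electronic energy at ωB97M-V/def2-TZVP//B3LYP-D3(BJ)/def2-SVP in the gas phase. The same path also has a reaction energy that comes to -11.9 kcal/mol between the minima at the two ends of the path, in electronic energy at B3LYP-D3(BJ)/def2-SVP in the gas phase. The relaxed molecules show a reaction energy that comes to -25.7 kcal/mol between the separate, relaxed molecules of the two sides, in electronic energy at ωB97M-V/def2-TZVP//B3LYP-D3(BJ)/def2-SVP in the gas phase. The blind forecast of -28.0 kcal/mol for the reaction energy in electronic energy between the separate, relaxed molecules of the two sides at ωB97M-V/def2-TZVP//B3LYP-D3(BJ)/def2-SVP in the gas phase came out 2.3 kcal/mol too low.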